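In `N#C[C:3](=[CH2:7])[CH-:5][N+:1]#[C:2]c1ccoc1>>N#C[C:3]1=[CH:5][N:1]=[C:2](c2ccoc2)[CH2:7]1`, C2 carries a furan ring, joined through the ring carbon next but one to the oxygen, and C2 is tied to N1 by a triple bond. C3 carries a cyano group and stands between the methylene end C7 and C5, a carbon with one hydrogen. The step drawn here, read from left to right, is a 1,5-electrocyclisation of a C-vinyl nitrile ylide.

Where do the formal charges of the reactant stand? N1 bears the positive charge and C5 the negative one. The five atoms C2, N1, C5, C3 and C7 form an open chain, with C2 and C7 at its two ends.

Which bonds change? C2-C7 forms, and it is the one new bond, joining the two ends of the chain. C3-C7 drops to a single bond. C5-C3 rises to a double bond. C2-N1 drops to a double bond.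

What is new in the product? `N#C[C:3]1=[CH:5][N:1]=[C:2](c2ccoc2)[CH2:7]1` is neutral and holds a five-membered ring. Its methylene C7 now lies between C2 and C3, and C2 bears the furan ring on the ring itself.

Both barriers are electronic energies in the gas phase, counted from the reactant at its lowest located minimum, on geometries from B3LYP-D3(BJ)/def2-SVP. The barrier of this step: 11.0 kcal/mol at B3LYP-D3(BJ)/def2-SVP; 10.3 kcal/mol at B3LYP-D3(BJ)/def2-TZVP; the move, -0.7 kcal/mol. That move has a median of -0.6 kcal/mol in its class (145 steps computed alike) and runs from -1.0 kcal/mol to -0.4 kcal/mol in eight of ten: this step lies inside that span. Take the barrier at B3LYP-D3(BJ)/def2-SVP of a next step computed alike and add the median of its class; the barrier at B3LYP-D3(BJ)/def2-TZVP should lie within 0.4 kcal/mol of that: among the steps counted the allowance covered eight of ten or more. This step itself: 11.0 kcal/mol at B3LYP-D3(BJ)/def2-SVP against 10.3 kcal/mol at B3LYP-D3(BJ)/def2-TZVP, 0.7 kcal/mol apart; with the median added 10.4 kcal/mol, 0.1 kcal/mol apart: within the allowance. This step is not among the 145 steps counted.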